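`C/[N:9]=[N+:3](\C)[N-:1]C(=O)C(F)(F)F.C[C:6]#[CH:5]`

Every member of this series starts from the same chain of three nitrogens, `C/[N:9]=[N+:3](\C)[N-:1]C(=O)C(F)(F)F`. N1 at one terminus carries the trifluoroacetyl group and a formal negative charge. N3 in the middle carries a methyl group and a formal positive charge, and N9 at the other terminus carries the second methyl group. The partner is in each case a terminal alkyne, in which C5 bears hydrogen and C6 bears the group that varies. For the methyl member the whole change is `C/[N:9]=[N+:3](\C)[N-:1]C(=O)C(F)(F)F.C[C:6]#[CH:5]>>C[N:9]1[N:3](C)[N:1](C(=O)C(F)(F)F)[C:6](C)=[CH:5]1`. In each member N9-C5 forms and N1-C6 forms, while N9-N3 drops to a single bond and C5-C6 drops from a triple to a double bond. Each product as drawn is a five-membered ring of three nitrogens and two carbons.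

What differs thus sits directly on a reacting carbon. The alkynes are `[CH:5]#[C:6]C`, `[CH:5]#[C:6]C(F)(F)F`, `[CH:5]#[C:6]C(F)F`, `[CH:5]#[C:6]CC#N` and `[CH:5]#[C:6]SC`. Four of the groups are joined to C6 through carbon. Fluorine stands on that carbon in the trifluoromethyl and difluoromethyl members, and a cyano group stands on it in the cyanomethyl member. The methylthio group is joined to C6 through sulfur.

The forecaster reasoned that the nitrogen chain would be the electron-rich partner despite its trifluoroacetyl group. It reasoned that electrons would flow from the chain into the alkyne, with N1 as the attacking end. A group that pulled density out of C6 and lowered the empty orbital of the alkyne should ease the approach. The forecaster expected the trifluoromethyl group to do this most strongly, by pure induction. The difluoromethyl group should sit just behind it, and the cyanomethyl group should follow with a weaker pull from its cyano group. The forecaster judged that the methylthio group would be ambivalent: the lone pair of sulfur should push density into the triple bond, yet the alkyne should still be a somewhat better acceptor than a plain alkyl alkyne. The methyl group was expected to offer nothing to lower the acceptor level and should give the highest barrier.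

The question now is how high the barriers stand. What follows is electronic energy at ωB97M-V/def2-TZVP on geometries from B3LYP-D3(BJ)/def2-SVP in the gas phase wherever nothing else is named, with each barrier counted from the separated molecules. On the barriers themselves, the blind forecast that the barriers would rise in the order the trifluoromethyl member, the difluoromethyl member, the cyanomethyl member, the methylthio member and the methyl member does not hold: in rising order of the barrier in electronic energy above the separated molecules at ωB97M-V/def2-TZVP//B3LYP-D3(BJ)/def2-SVP in the gas phase: the difluoromethyl member, 8.6 kcal/mol, and the cyanomethyl member, 8.7 kcal/mol, about the same; the trifluoromethyl member, 10.9 kcal/mol; the methyl member, 12.7 kcal/mol, and the methylthio member, 12.7 kcal/mol, about the same. These five values cover a range of 4.1 kcal/mol between the lowest and the highest value of the barrier in electronic energy above the separated molecules at ωB97M-V/def2-TZVP//B3LYP-D3(BJ)/def2-SVP in the gas phase in the series.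

Now the reaction energies. For the ring closure itself, in rising order of the reaction energy in electronic energy between the separate, relaxed molecules of the two sides at ωB97M-V/def2-TZVP//B3LYP-D3(BJ)/def2-SVP in the gas phase: the difluoromethyl member, -65.8 kcal/mol, and the cyanomethyl member, -64.8 kcal/mol, about the same; the trifluoromethyl member, -63.7 kcal/mol; the methyl member, -61.5 kcal/mol, and the methylthio member, -60.6 kcal/mol, about the same. Does the reaction energy go along with the barrier here?

Among the five members, in every pair that differs in both, the lower barrier in electronic energy above the separated molecules at ωB97M-V/def2-TZVP//B3LYP-D3(BJ)/def2-SVP in the gas phase goes with the lower reaction energy between the separate, relaxed molecules of the two sides.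

The geometry of the saddle point comes next. The bond orders are of Wiberg's kind, in the IAO basis and the charges are IAO charges, at B3LYP-D3(BJ)/def2-SVP. The transition state is early in all five members. For the bond to C5, in rising order of the length of N9-C5 at the transition state: the methylthio member, 1.96 Å; the methyl member, 2.05 Å, and the cyanomethyl member, 2.06 Å, and the difluoromethyl member, 2.08 Å, about the same; the trifluoromethyl member, 2.12 Å. For the bond to C6, in rising order of the length of N1-C6 at the transition state: the trifluoromethyl member, 2.19 Å, and the cyanomethyl member, 2.20 Å, and the difluoromethyl member, 2.22 Å, about the same; the methyl member, 2.28 Å; the methylthio member, 2.45 Å. Does the N1-C6 distance at the transition state go along with the barrier?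

Among the five members, in every pair that differs in both, the lower barrier in electronic energy above the separated molecules at ωB97M-V/def2-TZVP//B3LYP-D3(BJ)/def2-SVP in the gas phase goes with the shorter N1-C6 distance at the transition state; in two further pairs the barrier differs though that distance does not.

Three members can be read for the progress of the two new bonds. At the transition state of the methylthio member, N9-C5 is further along than N1-C6. N9-C5 and N1-C6 are about equally far along at the transition state of the trifluoromethyl member, and at the transition state of the cyanomethyl member, N9-C5 and N1-C6 are about equally far along.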